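Look at what sits on the reacting atoms in `CCO[C@@:8]1(C)[CH:1]=[CH:2][S:7]1>>CCO/[C:8](C)=[CH:1]/[CH:2]=[S:7]`. C8 carries an ethoxy group and a methyl group, and its other two bonds go to S7 and C1, so C8 has no hydrogen and is a stereocentre as drawn. Next door, C1 carries one hydrogen and nothing else beyond its two ring neighbours. C2 also carries one hydrogen, with C1 on one side and S7 on the other. S7 carries no group at all; it has just its two ring bonds, one to C2 and one to C8. Walk round the ring and you count four atoms, three carbons and one sulfur, with a single double bond, between C1 and C2.

Now read across the arrow. The ring is gone, and what stands on the right is an open chain of the same four atoms, running C8, C1, C2, S7. Nothing has been added and nothing has left: the ethoxy and methyl groups still stand on C8, and the two hydrogens still stand on C1 and C2. The product has the same atoms as the reactant, so this is a plain isomerisation. S7-C8 breaks, and that is the one bond lost. No new bond forms between atoms that were apart. The other three changes are changes of order along the chain. C1-C8 rises to a double bond. S7-C2 rises to a double bond. C2-C1 drops to a single bond. The chain therefore has a double bond at each end, with S7 at the tip, doubly bonded to C2, and the stereocentre at C8 is gone. The question for anyone handling this ring: how high is the barrier to opening it?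

Each number in a solvent rests on single points at the gas-phase geometries, in electronic energy at B3LYP-D3(BJ)/def2-SVP, and is set against the gas phase; the barrier is counted from the minimum at the reactant end of the path; up to 0.5 kcal/mol counts as about the same. The calculation finds a barrier of 7.6 kcal/mol in the gas phase for this ring opening. In the conductor-like model acetonitrile lowers the barrier by 3.1 kcal/mol and toluene lowers it by 1.5 kcal/mol. In SMD acetonitrile lowers the barrier by 3.1 kcal/mol and toluene lowers it by 1.5 kcal/mol. For each solvent the two continuum models, the conductor-like one and SMD, give barriers within 0.5 kcal/mol of each other. By charge is meant the IAO charge. The labelled atoms are C8, C1, C2 and S7 as drawn: S7-C8 breaks, C1-C8 rises to a double bond, S7-C2 rises to a double bond and C2-C1 drops to a single bond. At the transition state the labelled atoms bear 0.40 e more charge, signs aside, than at the reactant end of the path. Of every 100 steps computed alike whose labelled atoms bear over 0.10 e more charge, signs aside, at the transition state, acetonitrile in the conductor-like model lowers the barrier in 64, leaves it about the same in 20 and raises it in 16: this step is one of the 64 with the lower barrier; in SMD acetonitrile lowers this step's barrier.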